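`[CH2:3]=[N+:5]=[N-:7].Fc1cc(F)cc([C:1]#[N:9])c1>>Fc1cc(F)cc([C:1]2=[N:9][N:7]=[N:5][CH2:3]2)c1`

`[CH2:3]=[N+:5]=[N-:7].FC(F)(F)[C:1]#[N:9]>>FC(F)(F)[C:1]1=[N:9][N:7]=[N:5][CH2:3]1`

Each of the two reactions drawn here, read from left to right, is a 1,3-dipolar cycloaddition of a diazo compound to a cyano group.

One group is the single change between the two drawings: the 3,5-difluorophenyl member has a 3,5-difluorophenyl ring on C1, and the trifluoromethyl member has a trifluoromethyl group on that same carbon. C1 is the carbon of the cyano group, triple-bonded to N9. The group sits directly on a reacting atom, and it stays bonded there from start to finish. The other partner is the same molecule in both members: diazomethane, a chain of three atoms, with the methylene carbon C3 doubly bonded to N5, and N5 doubly bonded to the end nitrogen N7. N5 carries a formal plus charge and N7 a formal minus charge. In both members two new bonds form, C3-C1 and N7-N9, so the ends of the chain close onto the two atoms of the cyano group. No link between atoms breaks. C3-N5 drops to a single bond, and C1-N9 goes from a triple bond to a double bond. The products are neutral five-membered rings of C1, N9, N7, N5 and C3, with two carbons and three nitrogens; C3 remains a methylene in the ring, and C1 still carries the 3,5-difluorophenyl ring or the trifluoromethyl group.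

For either member a barrier is the height above the separated molecules; the barriers are given at B3LYP-D3(BJ)/def2-SVP, in the gas phase, all of them; both kinds of energy are computed on one set of geometries, optimised at B3LYP-D3(BJ)/def2-SVP, with the harmonic frequencies from there; two barriers that lie 1.0 kcal/mol or less apart count as too close to call; a free energy here means 298.15 K and an ideal gas at 1 atm for every molecule; at the saddle point the two molecules move as one: of two molecules' translation and rotation only one molecule's is left, and the free energy counts that loss where the electronic energy does not.

In electronic energy the barrier is 16.9 kcal/mol for the 3,5-difluorophenyl member and 7.3 kcal/mol for the trifluoromethyl member; the trifluoromethyl member's is the lower by 9.6 kcal/mol.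

For the 3,5-difluorophenyl member the barrier in free energy is 29.4 kcal/mol, for the trifluoromethyl member it is 19.4 kcal/mol; the gap is 10.0 kcal/mol, and the lower barrier is the trifluoromethyl member's.

Between electronic energy and free energy the two barriers move by +12.5 kcal/mol (the 3,5-difluorophenyl member) and +12.1 kcal/mol (the trifluoromethyl member): the gap (the trifluoromethyl member's barrier less the 3,5-difluorophenyl member's) goes from -9.6 kcal/mol to -10.0 kcal/mol and so moves by 0.4 kcal/mol.

Across 32 counted pairs of 31 reactions in this class, a gap moves by 0.7 kcal/mol in the median where a barrier moves by 13.7 kcal/mol (sizes alone), and by 1.2 kcal/mol or less in eight pairs of ten; where the gap is called in electronic energy, in 23 pairs, the order holds in free energy in 17, turns in none and is too close to call in 6; this pair is one of those counted.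

With a further pair of the class in view, what the gap is in electronic energy serves as the estimate in free energy, and eight of ten stay within 1.2 kcal/mol of that; a single barrier is another matter: its median move, 13.7 kcal/mol, is at least twice the gap's, 0.7 kcal/mol; what is counted is what the change of the kind of energy does to a pair's gap, not the error of the harmonic treatment.

The gap of this pair moves by 0.4 kcal/mol, which lies within the 1.2 kcal/mol that covers eight cases of ten; the trifluoromethyl member has the lower barrier in electronic energy and in free energy alike: the order holds.

How often such an estimate holds was counted on some computed cases of the class; for further cases it may hold less often.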